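Look at the reactant `C=[C:6]1[CH:1](N)[C:7](=O)[N:3]1C` with me. The forecaster reasoned that a four-membered lactam ring splitting into two cumulated fragments should be a fragmentation of the kind that carries a steep price. That was its first thought, and the rest was built on it.

What do the drawn structures tell you? The ring holds four atoms: C1, C6, N3 and C7. C1 bears the amino group, C6 bears the exocyclic methylene group, N3 bears a methyl group, and C7 is the carbonyl carbon. On the product side you find `C=[C:6]=[CH:1]N` and `C[N:3]=[C:7]=O`. Two ring bonds go: C1-C7 breaks, and N3-C6 breaks. C1-C6 rises to a double bond, and N3-C7 rises to a double bond. The reacting atoms make a ring of four at the saddle point.

Which of the two breaking bonds did the forecaster think would be stretched further? The forecaster argued that the amino group on C1 could support positive or radical character once C1-C7 had loosened. It reasoned that C7 could take up the complementary charge with the help of its oxygen and the ring nitrogen. The forecaster thought that N3-C6 had less to gain, since it pictured C6 as having no such helper and the nitrogen lone pair as already engaged with the carbonyl group. It therefore expected C1-C7 to be stretched well beyond a single bond, and it expected N3-C6 to be lengthened to a smaller degree. Weighing one bond past its middle against one short of it, the forecaster judged that the transition state would be central. For the barrier, the forecaster reasoned that help from the amino group should soften the cost of a disfavoured fragmentation.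

Now the geometry. The calculation gives lengths of 1.77 Å for C1-C7 and 2.30 Å for N3-C6 at the transition state. A word on definitions comes next: the bond orders are of Wiberg's kind, in the IAO basis and the charges are IAO charges, at B3LYP-D3(BJ)/def2-SVP on the data set's geometries. On how far each bond has come: C1-C7 stands at 37% of its change in bond order at the transition state, and N3-C6 stands at 79% of its change in bond order. The calculation also finds that the bond order of C1-C7 at the transition state, 0.56, is larger than that of N3-C6, 0.22. For the pair as a whole, the two breaking bonds have made 58% of their change in bond order on average at the transition state. Where does the charge sit? The calculation puts a charge of -0.42 e on N3 and a charge of 0.44 e on C7.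

How high is the saddle point? You need a convention here: what follows is electronic energy at B3LYP-D3/TZVP in the gas phase wherever nothing else is named, with each barrier counted from the reactant as the data set optimised it on its own. The energies are the RGD1 data set's own, at B3LYP-D3/TZVP; the set assigned the saddle point to this reaction with a trained classifier and reports no path followed from it at a DFT level; bond orders and charges are ours, at B3LYP-D3(BJ)/def2-SVP on the data set's geometries. The calculation gives a barrier of 68.1 kcal/mol in electronic energy at B3LYP-D3/TZVP in the gas phase (above the reactant as the data set optimised it on its own). For the two sides it gives a reaction energy of 23.1 kcal/mol in electronic energy at B3LYP-D3/TZVP in the gas phase (between the molecules of the two sides, each as the data set optimised it on its own). For the back reaction it gives a 45.0 kcal/mol reverse barrier in electronic energy at B3LYP-D3/TZVP in the gas phase (above the separate products, each as the data set optimised it on its own).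

Take the verdicts one at a time. On the bond beside the amino group: the blind forecast of 2.20 Å for C1-C7 at the transition state came out 0.43 Å too long. On the bond from nitrogen to the methylene-bearing carbon: the forecast of 1.85 Å for N3-C6 came out 0.45 Å too short. On the look of the saddle point: the blind forecast that the transition state would be central holds: this is a central transition state. On the height: the blind forecast of 46.0 kcal/mol for the barrier in electronic energy at B3LYP-D3/TZVP in the gas phase (above the reactant as the data set optimised it on its own) came out 22.1 kcal/mol too low.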